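Student: how does this four-membered ring come open, and how high is the barrier on the way?

Tutor: Start with the bonds in `C[C:3]1(C)[C:2](=O)[CH:8]=[C:1]1c1ccccn1>>C[C:3](C)=[C:1](c1ccccn1)[CH:8]=[C:2]=O`: the one that has to break is C2-C3. No new bond joins two atoms that were apart. C2-C8 rises to a double bond, C1-C3 rises to a double bond, and C8-C1 drops to a single bond. The step drawn here, read from left to right, is an electrocyclic ring opening of a cyclobutenone to a vinylketene.

Let us read the drawing slowly, atom by atom. The reactant holds a four-membered ring. Walk round it from C1: that atom carries the pyridine ring and is bonded to C3 and, by a double bond, to C8. C3 carries two methyl groups and is bonded to C2. C2 carries the carbonyl oxygen and closes the circuit through C8, which holds one hydrogen. On the right of the arrow there is an open chain. C3 still carries its two methyl groups, and its double bond goes to C1. C1 keeps the pyridine ring and links to C8. C8 keeps its hydrogen and links to C2, and C2 stands between C8 and the oxygen, with a double bond to each. The pyridine ring itself is drawn alike on both sides.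

What stays open is how the energy runs as C2-C3 stretches, and where on the way the top lies. Two conventions come in here. What follows is electronic energy at B3LYP-D3(BJ)/def2-SVP in the gas phase wherever nothing else is named, with each barrier counted from the minimum at the reactant end of the path. By bond order is meant the Wiberg bond order in the IAO basis. Along the path the bonds change in one stage.

Keep your eye on C2-C3, the bond that has to break: at 3% of the stretch of the path in which the bonds change the electronic energy at B3LYP-D3(BJ)/def2-SVP in the gas phase is 13.7 kcal/mol above the minimum at the reactant end of the path, with C2-C3 at 1.66 Å (bond order 0.84). How far along the stretch does that bond reach the middle of its change? C2-C3 is half changed at 44% of the stretch of the path in which the bonds change. Where does the transition state lie? The transition state is reached at 49% of that stretch. How far has C2-C3 gone in bond order at that point? At the transition state the breaking bond stands at 59% of its change in bond order; under 40% counts as early and over 60% as late, so it is central; the per cent of the stretch measures something else, the place on the way. How high is the barrier? The calculation gives a 28.9 kcal/mol barrier at B3LYP-D3(BJ)/def2-SVP in the gas phase, in electronic energy, above the minimum at the reactant end of the path, and beside it stands a 32.3 kcal/mol barrier at ωB97M-V/def2-TZVP//B3LYP-D3(BJ)/def2-SVP in the gas phase, in electronic energy, above the minimum at the reactant end of the path.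

Back to C2-C3 at that place: at 49% of the stretch of the path in which the bonds change the electronic energy at B3LYP-D3(BJ)/def2-SVP in the gas phase is 28.9 kcal/mol above the minimum at the reactant end of the path, with C2-C3 at 2.11 Å (bond order 0.39). At 49% of that stretch the path is not yet at its end: the energy there lies 26.2 kcal/mol above the minimum at the product end of the path. The step has a reaction energy of 2.7 kcal/mol at B3LYP-D3(BJ)/def2-SVP in the gas phase, in electronic energy, between the minima at the two ends of the path.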